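`C[C:4]1(C)[O:2][CH:9]=[C:5]1Cl>>C[C:4](C)=[C:5](Cl)[CH:9]=[O:2]`

`CCC(=O)[C:5]1=[CH:9][O:2][C:4]1(C)C>>CCC(=O)[C:5]([CH:9]=[O:2])=[C:4](C)C`

The two reactions shown share their class: either one, taken from left to right as drawn, is a four-electron ring opening of a 2H-oxete.

Both the chloro member and the propanoyl member start from the same kind of small ring: four ring atoms, three of them carbon and one oxygen. Going round that ring on the left-hand side, O2 is joined to C4 and to C9, C9 is double-bonded to C5, and C5 is joined back to C4. C4 carries two methyl groups and C9 carries a hydrogen. The right-hand side of each reaction has no ring: it is an open chain with an aldehyde at one end and a carbon-carbon double bond bearing the two methyl groups at the other. In both members, O2-C4 breaks. O2-C9 rises to a double bond, which makes the aldehyde carbonyl, and C5-C4 rises to a double bond. C9-C5 drops to a single bond. The one group that differs stands on C5: a chlorine atom in the chloro member, and in the propanoyl member a propanoyl group attached through its carbonyl carbon. It stays on C5 on both sides, directly on an atom whose bonds change. From there it is next to C9 and to C4, an end of the broken O2-C4.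

Reactants and products keep the structures optimised at B3LYP-D3(BJ)/def2-SVP, at whichever level their energy is computed; neither the kind of energy nor the medium changes: each number is an electronic reaction energy in the gas phase; two reaction energies within 1.0 kcal/mol of each other are too close to call; otherwise the more negative one is named as the lower; either member's reaction energy is a difference between the reactant and the product, each at its lowest located minimum: right-hand side less left-hand side.

Taken at B3LYP/def2-SVP, the reaction energy is -26.7 kcal/mol in the chloro member's case and -15.0 kcal/mol in the propanoyl member's; the chloro member's reaction energy is the lower of the two, by 11.7 kcal/mol.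

At B3LYP-D3(BJ)/def2-SVP the reaction energy of the chloro member is -27.1 kcal/mol and that of the propanoyl member -16.0 kcal/mol: a difference of 11.1 kcal/mol, and the chloro member lies lower.

The difference, the propanoyl member's reaction energy less the chloro member's, is itself a reaction energy: that of a formal exchange, the propanoyl member's reaction run forwards and the chloro member's run backwards.

Putting B3LYP-D3(BJ)/def2-SVP in place of B3LYP/def2-SVP shifts the chloro member's reaction energy by -0.4 kcal/mol and the propanoyl member's by -1.0 kcal/mol; the difference reads +11.7 kcal/mol at B3LYP/def2-SVP and +11.1 kcal/mol at B3LYP-D3(BJ)/def2-SVP and so changes by 0.6 kcal/mol.

In this class, where 368 pairs of 264 reactions are counted, the median sizes are 0.6 kcal/mol for the shift of a reaction energy and 0.3 kcal/mol for the change of a difference; in eight pairs out of ten the change stays at 0.6 kcal/mol or less; of 310 pairs with a lower member at B3LYP/def2-SVP, that member is still the lower at B3LYP-D3(BJ)/def2-SVP in 297, the other one in none, and the call is too close in 13; that count includes this pair.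

On a further pair from this class, no correction is applied: the difference at B3LYP/def2-SVP is taken over at B3LYP-D3(BJ)/def2-SVP, and eight times out of ten that misses by 0.6 kcal/mol or less; the lower member stays the lower in 297 of 310 pairs that can be ranked; one reaction energy alone shifts by 0.6 kcal/mol in the median, at least double the 0.3 kcal/mol of a difference; the 0.6 kcal/mol reflects how the differences scatter, not how accurate either level is.

Held against that rule, this pair's difference changes by 0.6 kcal/mol, within the rule's 0.6 kcal/mol; the chloro member stays the lower member, at B3LYP/def2-SVP and at B3LYP-D3(BJ)/def2-SVP.

How often such an estimate holds was counted on some computed cases of the class; for further cases it may hold less often.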